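`COC(OC)[C@H](C)[c:5]1[n:4][s:8][c:7](=O)[o:6]1>>COC(OC)[C@H](C)[C:5]#[N+:4][S-:8].O=[C:7]=[O:6]`

`CC(C)[C@@H](C)[c:5]1[n:4][s:8][c:7](=O)[o:6]1>>CC(C)[C@@H](C)[C:5]#[N+:4][S-:8].O=[C:7]=[O:6]`

The pair shown is made of two reactions of a single class: each time, from left to right as drawn, a loss of carbon dioxide from a 1,3,4-oxathiazol-2-one to a nitrile sulfide.

Same in both, the dimethoxymethyl member and the isopropyl member: the left-hand side is one molecule, a five-membered ring with a branched side chain, and the right-hand side is two molecules, an open chain plus carbon dioxide. Ring atoms, in order: C5, N4, S8, C7, O6, and back to C5. C7 also carries a carbonyl oxygen outside the ring. On the right-hand side, C7, O6 and that carbonyl oxygen make up the carbon dioxide, while C5, N4 and S8 form the end of the open chain. Two ring bonds break: C5-O6 and S8-C7. No bond joins atoms that were unbonded on the left-hand side. C5-N4 rises to a triple bond and C7-O6 rises to a double bond. N4 carries a positive formal charge on the right-hand side, S8 a negative one. The changed group is dimethoxymethyl in one member and isopropyl in the other. It is attached to the carbon bonded to C5, so one atom stands between the group and C5, on both sides of each reaction.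

What is compared throughout is the electronic reaction energy at B3LYP-D3(BJ)/def2-SVP; a reaction energy is, for both members, the difference between the separate, relaxed molecules of the two sides, left-hand side subtracted from right-hand side; the structures of reactants and products were optimised once, in the gas phase, and both media use them; a difference of 1.0 kcal/mol or less is too close to call; above that, the lower reaction energy is the more negative or less positive one. The reaction energies in the gas phase are 15.2 kcal/mol (the dimethoxymethyl member) and 14.9 kcal/mol (the isopropyl member): a difference of 0.3 kcal/mol, too close to call. In a conductor-like polarizable continuum model of acetonitrile the dimethoxymethyl member shows a reaction energy of 13.0 kcal/mol, the isopropyl member one of 11.7 kcal/mol: a difference of 1.3 kcal/mol, and the isopropyl member lies lower. The isopropyl member's reaction energy less the dimethoxymethyl member's equals the energy of an exchange on paper, in which the isopropyl member's reaction runs forwards and the dimethoxymethyl member's backwards. Putting the conductor-like model of acetonitrile in place of the gas phase shifts the dimethoxymethyl member's reaction energy by -2.2 kcal/mol and the isopropyl member's by -3.2 kcal/mol; the difference was -0.3 kcal/mol and becomes -1.3 kcal/mol: a change of 1.0 kcal/mol. The count for this class covers 189 pairs built from 157 reactions: one reaction energy shifts by 2.4 kcal/mol and a pair's difference by 0.3 kcal/mol (median sizes); in eight pairs out of ten the difference changes by 0.8 kcal/mol at most; a lower member can be named in the gas phase in 50 pairs: in the conductor-like model of acetonitrile the same member is lower in 33, the other in none, and the call is too close in 17; the pairs counted for the class include this pair. In the case of one more pair from this class, the difference in the gas phase serves as the estimate in the conductor-like model of acetonitrile, to within 0.8 kcal/mol eight times out of ten; of the 50 ranked pairs the ranking survives in 33; for a single reaction energy the median shift is 2.4 kcal/mol: at least twice a difference's 0.3 kcal/mol; the 0.8 kcal/mol reflects how the differences scatter, not how accurate the continuum model is. The rule, applied to this pair, misses by 1.0 kcal/mol, outside the 0.8 kcal/mol allowed; and a ranking is possible in the conductor-like model of acetonitrile (the isopropyl member lower) but not in the gas phase.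

How often such an estimate holds was counted on some computed cases of the class; for further cases it may hold less often.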